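`c1[n:6]n2c(ccnc2c1C(=O)NCc1ccc(cc1)F)-c1[c:1]([cH:2]ccc1)[NH:4][C:8]([c:5]1c(cc(Cl)cc1Cl)Cl)=[O:3]`

The part that moves is the bond C8-N4, which joins the carbonyl carbon C8 to the amide nitrogen N4 in `c1[n:6]n2c(ccnc2c1C(=O)NCc1ccc(cc1)F)-c1[c:1]([cH:2]ccc1)[NH:4][C:8]([c:5]1c(cc(Cl)cc1Cl)Cl)=[O:3]`. What happens here is a rotation around the bond from carbon to nitrogen in an N-aryl amide. N4 carries H4 and the aromatic carbon C1, while C8 carries O3 and the aromatic carbon C5, and these four atoms mark out the turn. The geometries and energies rest on OrbMol v2, a neural network potential. C5 belongs to a benzene ring with chlorine on both ortho positions and on the para position, which places a chlorine on each flank of the carbonyl group. C1 belongs to a second benzene ring, and the ring carbon beside C1 is bonded to a fused pair of aromatic rings that contain nitrogen. In that pair N6 is bonded to the ring-fusion nitrogen, and the ring-fusion nitrogen is bonded to the carbon holding the aryl group, which brings N6 onto the same edge of the molecule as the amide. The ring containing N6 also bears a carboxamide with a para-fluorobenzyl group on its nitrogen, remote from the moving bond.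

The drawing leaves several matters open. Which group on N4 lies on the side of O3, and does that change during the turn? Does N4 keep its three bonds in one plane at the top of the barrier? How far does the C8-N4 bond stretch there, and what becomes of the distance from H4 to N6? Do the aryl groups on either side stay still while the amide turns? What does the passage cost, and how do the two minima compare?

C1 and H4 trade places: C1 is on the side of O3 in the starting form, H4 in the final form. The torsions O3-C8-N4-H4 and O3-C8-N4-C1 follow this exchange. At the top of the barrier the torsion O3-C8-N4-H4 comes to 67°; it is about -175° in the starting form and about -5° in the final form. At the top of the barrier the torsion O3-C8-N4-C1 comes to -59°; it is about -5° in the starting form and about -160° in the final form. At the top of the barrier both groups on N4 lean toward O3, one on each face of the carbonyl plane. C8-N4 runs from 1.36 Å in the starting form to 1.45 Å at the top of the barrier and to 1.37 Å in the final form. The total of the bond angles around N4 goes from 360° in the starting form to about 335° at the top of the barrier and to 356° in the final form. At the top of the barrier H4···N6 is 3.4 Å; it is 2.0 Å in the starting form and 3.2 Å in the final form. The group joined through N4-C1 turns as well. At the top of the barrier the departure from flat about N4-C1 comes to about 80°; it is about 55° in the starting form and about 70° in the final form. C8-C5 turns as well on the way. At the top of the barrier C8-C5 is 1.50 Å; it is 1.51 Å in the starting form and 1.51 Å in the final form. OrbMol v2 imitates ωB97M-V in def2-TZVPD. At the top of the barrier C8-O3 measures 1.20 Å; it is 1.21 Å in the starting form and 1.21 Å in the final form. The scale is gas-phase electronic energy, from the starting form, save where noted. The turn out of the starting form requires a 17.3 kcal/mol barrier in electronic energy. A single starting conformer underlies the barrier. The same passage takes 17.5 kcal/mol as the free energy of activation at 298 K and one atmosphere (low modes after Grimme). The final form sits behind a barrier of 12.5 kcal/mol in electronic energy for the way back. Just one of the two ways over the top was computed. The second minimum sits 4.8 kcal/mol above the first in electronic energy. In free energy at 298 K, the end minus the start is 4.9 kcal/mol.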